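`C[Si](C)(C)[c:1]1c(=O)o[cH:2][cH:4][cH:9]1.FC(F)[C:8]#[CH:6]`

A trimethylsilyl group sits on C1 and a difluoromethyl group on C8 in the reaction as drawn: `C[Si](C)(C)[c:1]1c(=O)o[cH:2][cH:4][cH:9]1.FC(F)[C:8]#[CH:6]>>C[Si](C)(C)[C@:1]12C(=O)O[C@H:2]([CH:4]=[CH:9]1)[C:8](C(F)F)=[CH:6]2`. As drawn, from left to right, this step is a Diels-Alder reaction of a 2-pyrone with an alkyne.

What are the two molecules on the left? The pyrone `C[Si](C)(C)c1cccoc1=O` is a six-membered ring of five carbons and one oxygen, with a carbonyl group on a ring carbon beside that oxygen. The alkyne `[CH:6]#[C:8]C(F)F` has its triple bond between C6 and C8.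

What stands around each reacting atom? C1 lies between the carbonyl carbon and C9, and it bears the silyl group and no hydrogen. C2 lies between the ring oxygen and C4, and it bears a hydrogen. C6 is the alkyne's end and bears a hydrogen, while C8 bears the difluoromethyl group.

What is the molecule on the right? The product `C[Si](C)(C)[C@@:1]12[CH:9]=[CH:4][C@@H:2](OC1=O)[C:8](C(F)F)=[CH:6]2` is one bicyclic molecule with C1 and C2 as its bridgeheads. Three bridges join them: the carbonyl carbon with the ring oxygen, C9 with C4, and C6 with C8.

Which bonds are new? C1-C6 forms, joining the silyl-bearing carbon to the alkyne's hydrogen-bearing end, and C2-C8 forms, joining the carbon beside the ring oxygen to the carbon with the difluoromethyl group.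

Which bonds are gone? No pair of bonded atoms comes apart, and the changes lie in bond multiplicity. C1-C9 drops to a single bond, and so does C4-C2. C9-C4 rises to a double bond. C6-C8, triple on the left, is double on the right.

Both levels are run on one set of geometries, from B3LYP-D3(BJ)/def2-SVP; all energies are electronic energies in the gas phase; by reaction energy is meant the difference between the separate, relaxed molecules of the two sides. For this step the calculation gives a reaction energy of -29.8 kcal/mol at B3LYP/def2-SVP and of -39.4 kcal/mol at B3LYP-D3(BJ)/def2-SVP, a shift of -9.6 kcal/mol. In this class, with 389 steps counted, the shift has its median at -9.0 kcal/mol; -10.6 kcal/mol to -7.8 kcal/mol holds eight of ten; among those counted, this step lies inside that span. On a further step of the class, take 9.0 kcal/mol off the value at B3LYP/def2-SVP, and the result estimates that step's reaction energy at B3LYP-D3(BJ)/def2-SVP, with a margin of 1.6 kcal/mol, that span's farthest reach from its median; that margin is on the change of level alone. On this step: -29.8 kcal/mol less 9.0 kcal/mol gives -38.8 kcal/mol; the value computed at B3LYP-D3(BJ)/def2-SVP is -39.4 kcal/mol, 0.6 kcal/mol away, inside the margin.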